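Methyl member: `C[C:1]#[N+:9][CH2-:7].C[C:2]1=[CH:5]C1>>C[C:1]1=[N:9][CH2:7][C@H:5]2C[C@@:2]12C`

Hydrogen member: `[CH:1]#[N+:9][CH2-:7].C[C:2]1=[CH:5]C1>>C[C@@:2]12C[C@@H:5]1[CH2:7][N:9]=[CH:1]2`

One class holds both reactions shown: taken from left to right as drawn, either one is a 1,3-dipolar cycloaddition of a nitrile ylide to an alkene.

One group differs: C1 bears a methyl group in the methyl member and a hydrogen in the hydrogen member. Each left-hand side is two molecules: a nitrile ylide, with a positive formal charge on N9 and a negative one on the methylene end C7, and a cyclopropene whose ring double bond joins C2 and C5. Each right-hand side is one neutral molecule, a five-membered ring of C1, N9, C7, C5 and C2, fused to the three-membered ring along C2-C5. For both members, C1-C2 and C7-C5 are new bonds. C2-C5 drops to a single bond, and the carbon-nitrogen triple bond of the ylide appears as a double bond on the right-hand side. The changed group sits on C1 on both sides, directly on an atom whose bonds change.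

Lower means more negative or less positive, and a lower member is named only where the two differ by more than 1.0 kcal/mol; neither the kind of energy nor the level changes: each number is an electronic reaction energy at B3LYP-D3(BJ)/def2-SVP; structures are not part of the comparison: reactants and products are the gas-phase ones in both media; a reaction energy is, for both members, the difference between the separate, relaxed molecules of the two sides, left-hand side subtracted from right-hand side. In the gas phase the methyl member shows a reaction energy of -95.6 kcal/mol, the hydrogen member one of -94.0 kcal/mol: a difference of 1.6 kcal/mol, and the methyl member lies lower. In a conductor-like polarizable continuum model of acetonitrile, -95.7 kcal/mol is computed as the reaction energy of the methyl member, -93.5 kcal/mol as that of the hydrogen member; the methyl member's reaction energy is the lower of the two, by 2.2 kcal/mol. The hydrogen member's reaction energy less the methyl member's equals the energy of an exchange on paper, in which the hydrogen member's reaction runs forwards and the methyl member's backwards. The shifts from the gas phase to the conductor-like model of acetonitrile are -0.1 kcal/mol (the methyl member) and +0.5 kcal/mol (the hydrogen member): the difference goes from +1.6 kcal/mol to +2.2 kcal/mol, a change of 0.6 kcal/mol. For 149 pairs from 176 reactions of the class, 0.4 kcal/mol is the median size of a difference's change, 0.5 kcal/mol that of a reaction energy's shift; in eight pairs out of ten the change is 0.6 kcal/mol or less; 115 pairs can be ranked in the gas phase, and in the conductor-like model of acetonitrile the ranking is unchanged in 111, reversed in none and lost, as too close, in 4; this pair is part of that count. For one more pair from the class, take the difference in the conductor-like model of acetonitrile to be its value in the gas phase: within 0.6 kcal/mol of that value eight times out of ten; the lower member stays the lower in 111 of 115 pairs that can be ranked; single reaction energies are shifted more, but less than twice as much: 0.5 kcal/mol against 0.4 kcal/mol in the median; whether the continuum model is right in itself, these counts do not say. In this pair the difference changes by 0.6 kcal/mol, within the rule's 0.6 kcal/mol; the ranking is the same both times: the methyl member lies lower in the gas phase and in the conductor-like model of acetonitrile.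

How often such an estimate holds was counted on some computed cases of the class; for further cases it may hold less often.

The gas-phase reaction energies are better taken from ωB97M-V/def2-TZVP, which on the same geometries gives -102.6 kcal/mol for the methyl member and -100.4 kcal/mol for the hydrogen member.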